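I start at the reactant end, with both molecules whole. One is `[CH3:9][CH3:5]`. The other is `N[C:6](N)=[N:4]O`. I read the atoms off one at a time. C9 and C5 are joined by a single bond. C9 carries H9. C5 carries H5. In the other molecule C6 carries two amino groups and is doubly bonded to N4. N4 carries a hydroxyl group.

Now the product end. The products are `[CH2:9]=[CH2:5]` and `N[CH:6](N)[NH:4]O`. The former H9 sits on C6 there. The former H5 sits on N4. I list the changes. H9-C6 forms. H5-N4 forms. C9-H9 breaks. C5-H5 breaks. C5-C9 rises to a double bond. C6-N4 drops to a single bond. Two hydrogens change owners, one from each carbon of the hydrocarbon, one to each end of the carbon-nitrogen double bond.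

I trace the reacting atoms round: C9, H9, C6, N4, H5, C5, and back to C9. At the transition state they form a ring of six atoms.

What is open? Where on the path does the transition state lie? How high is it? Do the two new bonds to hydrogen change together or one after the other? And the two bonds that break?

I need conventions to go on. On bonding, by bond order is meant the Wiberg bond order in the IAO basis. On energy, energies are given in electronic energy at B3LYP-D3(BJ)/def2-SVP in the gas phase, unless something else is named, and a barrier is counted from the complex of the two partners.

I begin to walk. I watch four bonds at each stop: the two contacts of hydrogen with C6 and N4, and the two carbon-hydrogen bonds of the hydrocarbon. In the calculation, 24% into the stretch of the path in which the bonds change, the electronic energy at B3LYP-D3(BJ)/def2-SVP in the gas phase stands at 41.9 kcal/mol above the complex of the two partners; H9-C6 is 1.72 Å long (bond order 0.10), H5-N4 is 1.63 Å long (0.12), C9-H9 is 1.11 Å long (0.87), C5-H5 is 1.10 Å long (0.83).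

Next I want the top. As for its place, the transition state comes at 50% of the stretch of the path in which the bonds change. The computed path's own top gives a barrier in electronic energy above the complex of the two partners at B3LYP-D3(BJ)/def2-SVP in the gas phase that comes to 68.0 kcal/mol. Beside it I set a barrier in electronic energy above the complex of the two partners at ωB97M-V/def2-TZVP//B3LYP-D3(BJ)/def2-SVP in the gas phase that comes to 74.9 kcal/mol.

Now the question of sequence. I take the forming pair. Along the path H9-C6 and H5-N4 change together. Then the breaking pair. Along the path C5-H5 and C9-H9 change together. On the shape of the whole, the path has a single stage.

I move on to the product end of the stretch. The things to look at are the same four bonds, and where the energy stands once both hydrogens sit on their new atoms. There, 97% into the stretch of the path in which the bonds change, the electronic energy at B3LYP-D3(BJ)/def2-SVP in the gas phase stands at 48.3 kcal/mol above the complex of the two partners; H9-C6 is 1.10 Å long (bond order 0.85), H5-N4 is 1.03 Å long (0.87), C9-H9 is 1.83 Å long (0.07), C5-H5 is 1.95 Å long (0.05).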